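Notes on one pair, for later. The 3-chlorophenyl member: `C[C:6](=O)[O:1]/[CH:9]=[CH:4]\[CH:8]=[N:5]\c1cccc(Cl)c1>>C[C:6](=O)[N:5](c1cccc(Cl)c1)/[CH:8]=[CH:4]\[CH:9]=[O:1]`. The trifluoromethyl member: `C[C:6](=O)[O:1]/[CH:9]=[CH:4]\[CH:8]=[N:5]\C(F)(F)F>>C[C:6](=O)[N:5](C(F)(F)F)/[CH:8]=[CH:4]\[CH:9]=[O:1]`. The pair shown is made of two reactions of a single class: from left to right as drawn, a 1,5-shift of an acyl group from oxygen to nitrogen each time.

Same in both: the chain of O1, C9, C4, C8 and N5, and an acetyl group with C6 as its carbonyl carbon. On the left-hand side of each reaction the acetyl group is bonded to O1 at one end of the chain, and the other end is an imine with N5 as its nitrogen. On the right-hand side the acetyl group is bonded to N5, which makes that nitrogen an amide nitrogen, and the O1 end is an aldehyde with C9 as its carbon.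

The right-hand side has the new bond N5-C6, and O1-C6 is lost. In the drawing, C8-C4 rises to a double bond and C9-O1 rises to a double bond. N5-C8 drops to a single bond and C4-C9 drops to a single bond.

The one group that is changed is the substituent on N5: a 3-chlorophenyl ring in the 3-chlorophenyl member, a trifluoromethyl group in the trifluoromethyl member. It stands directly on N5 on both sides, on an atom whose bonds change. The chlorine stands on the ring, meta to the carbon bonded to N5.

The four numbers rest on the structures optimised in the gas phase; only the medium changes; the reaction energies stay electronic and at B3LYP-D3(BJ)/def2-SVP; right-hand side less left-hand side, taken between the reactant and the product, each at its lowest located minimum: that is either member's reaction energy; two reaction energies within 1.0 kcal/mol of each other are too close to call; otherwise the more negative one is named as the lower. Taken in the gas phase, the reaction energy is -1.5 kcal/mol in the 3-chlorophenyl member's case and 3.6 kcal/mol in the trifluoromethyl member's: the 3-chlorophenyl member is lower in reaction energy by 5.1 kcal/mol. The reaction energies in a conductor-like polarizable continuum model of toluene are -3.6 kcal/mol (the 3-chlorophenyl member) and 4.0 kcal/mol (the trifluoromethyl member); the 3-chlorophenyl member's reaction energy is the lower of the two, by 7.6 kcal/mol. The trifluoromethyl member's reaction energy less the 3-chlorophenyl member's equals the energy of an exchange on paper, in which the trifluoromethyl member's reaction runs forwards and the 3-chlorophenyl member's backwards. Between the gas phase and the conductor-like model of toluene the shifts in reaction energy are -2.1 kcal/mol for the 3-chlorophenyl member, +0.4 kcal/mol for the trifluoromethyl member; the difference was +5.1 kcal/mol and becomes +7.6 kcal/mol: a change of 2.5 kcal/mol. For this class the count runs over 168 pairs, which draw on 147 reactions: the median sizes are 1.0 kcal/mol for the shift of a reaction energy and 0.6 kcal/mol for the change of a difference; in eight pairs out of ten the change stays at 1.2 kcal/mol or less; a lower member can be named in the gas phase in 107 pairs: in the conductor-like model of toluene the same member is lower in 95, the other in none, and the call is too close in 12; this pair is part of that count. For one more pair from the class, estimate the difference in the conductor-like model of toluene by the one in the gas phase; eight times out of ten the two lie within 1.2 kcal/mol; the lower member stays the lower in 95 of 107 pairs that can be ranked; single reaction energies are shifted more, but less than twice as much: 1.0 kcal/mol against 0.6 kcal/mol in the median; the counts compare one setting with the other and give no verdict on the continuum model. Carried over unchanged, this pair's difference would be off by 2.5 kcal/mol, outside the 1.2 kcal/mol allowed; the 3-chlorophenyl member stays the lower member, in the gas phase and in the conductor-like model of toluene.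

How often such an estimate holds was counted on some computed cases of the class; for further cases it may hold less often.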